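The forecaster had only the drawn structures, the list of bonds that change, the method and the medium. It had no energy, no geometry and no bond order from the calculation. The starting material is `N[c:9]1[cH:5][cH:7][nH][cH:8]1`, a five-membered ring with one ring nitrogen and an amino group on C9. The product is `N[C:9]1=[CH:5][CH:7]2N[CH:8]12`, in which C8 and C7, the two carbons next to the ring nitrogen, are joined to each other. As drawn, C8-C7 forms, and with it a three-membered ring through the nitrogen and a four-membered carbon ring that share this new bond.

The forecaster reasoned that the four carbons from C8 through C9 and C5 to C7 close like a diene. It thought that the nitrogen tether would force the two ends to turn in the sense that orbital symmetry disfavours for a thermal closure. It also expected the ring to give up its cyclic stabilisation on the way, and it expected the fused product to be costly to build. The amino group was thought to give only marginal help, since the forecaster pictured the developing radical or ionic character on C8 and C7 as lying away from the amino carbon. From all this the forecaster concluded that the barrier should be very high and close to that of the unsubstituted ring. Because the forecaster judged the step to be strongly endothermic, it expected a late transition state. The new bond should then already be well on the way to its final length.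

Geometry comes ahead of the energies. The optimised saddle point has a C8-C7 distance of 2.00 Å at the transition state, and the bicyclic minimum has a C8-C7 distance of 1.48 Å at the product end of the path. For this distance, the blind forecast of 2.00 Å for C8-C7 at the transition state was exactly right, which counts as a hit.

How much of a bond is there at that separation? A word on terms: by bond order is meant the Wiberg bond order in the IAO basis, by charge the IAO charge, at B3LYP-D3(BJ)/def2-SVP. The new contact carries a C8-C7 bond order of 0.52 at the transition state, and C8-C7 stands at 46% of its change in bond order. Around the carbon chain the calculation finds a C9-C8 bond order of 0.99, a C9-C5 bond order of 1.57 and a C7-C5 bond order of 1.11. Along the path the bonds change in one stage. The two closing carbons differ in charge. C8 goes from a charge of -0.18 e on C8 at the reactant end of the path to a charge of -0.33 e on C8 at the transition state. C7 goes from a charge of -0.10 e on C7 at the reactant end of the path to a charge of 0.10 e on C7 at the transition state. On where the saddle point lies along the path, the blind forecast that the transition state would be late does not hold: the transition state is central.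

That leaves the energies, and here barriers are counted from the minimum at the reactant end of the path; unless something else is named they are given in electronic energy, in the gas phase, at ωB97M-V/def2-TZVP//B3LYP-D3(BJ)/def2-SVP. The product minimum lies at a 65.5 kcal/mol reaction energy in electronic energy between the minima at the two ends of the path at ωB97M-V/def2-TZVP//B3LYP-D3(BJ)/def2-SVP in the gas phase. Three functionals were tried on the same geometries: with the saddle point and the minima on both sides kept as optimised at B3LYP-D3(BJ)/def2-SVP, the barrier in electronic energy above the minimum at the reactant end of the path in the gas phase comes to 99.8 kcal/mol at B3LYP-D3(BJ)/def2-SVP, 99.4 kcal/mol at M06-2X/def2-TZVP and 97.6 kcal/mol at ωB97M-V/def2-TZVP. The blind forecast of 65.0 kcal/mol for the barrier in electronic energy above the minimum at the reactant end of the path at ωB97M-V/def2-TZVP//B3LYP-D3(BJ)/def2-SVP in the gas phase was 32.6 kcal/mol too low.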